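The forecaster thought of one thing at first sight: the ketone carbonyl next to the carbon that bears bromine would be the decisive feature.

The step as drawn is `C[S:8]Cc1cc(F)cc(F)c1.CC(=O)[CH2:6][Br:9]>>CC(=O)[CH2:6][S@+:8](C)Cc1cc(F)cc(F)c1.[Br-:9]`. As drawn, from left to right, this step is a bimolecular alkylation of a sulfide by an alkyl halide to a sulfonium salt. Partner A is `C[S:8]Cc1cc(F)cc(F)c1`, which bears S8, and partner B is `CC(=O)[CH2:6][Br:9]`, which bears C6 and Br9. Partner A has a sulfur with two carbon neighbours: a methyl group, and a methylene group that leads to a benzene ring with two fluorine atoms. Partner B has C6 between the carbonyl carbon and Br9, and a methyl group on the other side of the carbonyl. Both partners are neutral as drawn, and the products are a cation and an anion. S8-C6 forms in this step and C6-Br9 breaks. The sulfur ends with three carbon neighbours and a positive formal charge, and bromine leaves as bromide.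

What should the barrier be? The forecaster reasoned that the sulfur would attack C6 from the side opposite the bromine. The sulfur was thought to be a soft and moderately good nucleophile. The two fluorine atoms on the ring should make it somewhat less nucleophilic than the sulfur of a plain dialkyl sulfide. The forecaster argued that the carbonyl pi system would overlap with the forming and breaking bonds and stabilise the transition state. Bromide should be a good leaving group, and the polar continuum should stabilise the developing separation of charge. The forecaster inferred its figure for the barrier above the encounter complex from these points.

What should the transition state look like? The forecaster judged that the carbonyl would keep the geometry fairly symmetric. It concluded that the transition state would be central. The forecaster pictured the carbon-bromine bond stretched appreciably at that point. The sulfur-carbon bond should still be longer than the final bond. The forecaster guessed one length for each of the two.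

What do the orbitals of the two separate molecules look like? The calculation places the HOMO of partner A at -6.4 eV at B3LYP-D3(BJ)/ma-def2-SVP (with p functions on hydrogen) and the LUMO of partner B at -2.0 eV at B3LYP-D3(BJ)/ma-def2-SVP (with p functions on hydrogen). Partner B has the HOMO of partner B at -7.5 eV at B3LYP-D3(BJ)/ma-def2-SVP (with p functions on hydrogen), and partner A has the LUMO of partner A at -1.1 eV at B3LYP-D3(BJ)/ma-def2-SVP (with p functions on hydrogen). The gap from the HOMO of partner A to the LUMO of partner B at B3LYP-D3(BJ)/ma-def2-SVP (with p functions on hydrogen), 4.4 eV, is smaller than the gap from the HOMO of partner B to the LUMO of partner A at B3LYP-D3(BJ)/ma-def2-SVP (with p functions on hydrogen), 6.4 eV.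

What connects the two ends of the step? The path runs in one stage. The saddle point shows a single imaginary frequency of 383i cm-1 and an angle S8-C6-Br9 of 174° at the transition state. S8-C6 makes up 52% of the stretching of the two forming and breaking bonds in the imaginary mode, and C6-Br9 makes up 48% of the stretching of the two forming and breaking bonds in the imaginary mode.

Where does the bromine stand at that point? The path begins with a C6-Br9 distance of 1.99 Å at the reactant end of the path. The optimised structure then has a C6-Br9 distance of 2.52 Å at the transition state. The forecast of 2.45 Å for C6-Br9 came out 0.07 Å too short, which counts as a hit.

And the sulfur? The path ends with an S8-C6 distance of 1.81 Å at the product end of the path. The saddle point shows an S8-C6 distance of 2.42 Å at the transition state. The forecast of 2.40 Å for S8-C6 came out 0.02 Å too short, which counts as a hit.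

How far have the two bonds come? The bond orders are of Wiberg's kind, in the IAO basis and the charges are IAO charges, at B3LYP-D3(BJ)/ma-def2-SVP (with p functions on hydrogen). The calculation has S8-C6 with a bond order of 0.41 at the transition state and C6-Br9 with a bond order of 0.42. S8-C6 has made 41% of its change in bond order, and C6-Br9 has made 57% of its change in bond order. On average the two forming and breaking bonds stand at 49% of their change in bond order. The blind forecast that the transition state would be central holds: the saddle point is central.

Where does the charge sit? The sulfur atom goes from 0.07 e on S8 at the reactant end of the path to 0.35 e on S8 at the transition state. The bromine atom goes from -0.09 e on Br9 at the reactant end of the path to -0.57 e on Br9 at the transition state. The carbon between them goes from -0.30 e on C6 at the reactant end of the path to -0.21 e on C6 at the transition state. Counted by molecule, partner A has given up 0.42 e of charge at the transition state, and partner B has taken up 0.42 e of charge at the transition state.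

What remains is the energy. Barriers are counted from the complex of the two partners; unless something else is named they are given in free energy (low modes after Grimme, 1 atm), in a conductor-like polarizable continuum model of acetonitrile, at PBE0-D3(BJ)/def2-TZVP//B3LYP-D3(BJ)/ma-def2-SVP (with p functions on hydrogen); the geometries were optimised in that medium too. The step as a whole comes with a reaction energy of -7.3 kcal/mol in free energy (low modes after Grimme, 1 atm) between the minima at the two ends of the path at PBE0-D3(BJ)/def2-TZVP//B3LYP-D3(BJ)/ma-def2-SVP (with p functions on hydrogen) in a conductor-like polarizable continuum model of acetonitrile. The climb to the saddle point comes out as a 15.8 kcal/mol barrier in free energy (low modes after Grimme, 1 atm) above the complex of the two partners at PBE0-D3(BJ)/def2-TZVP//B3LYP-D3(BJ)/ma-def2-SVP (with p functions on hydrogen) in a conductor-like polarizable continuum model of acetonitrile. The blind forecast of 15.0 kcal/mol for the barrier in free energy (low modes after Grimme, 1 atm) above the complex of the two partners at PBE0-D3(BJ)/def2-TZVP//B3LYP-D3(BJ)/ma-def2-SVP (with p functions on hydrogen) in a conductor-like polarizable continuum model of acetonitrile came out 0.8 kcal/mol too low, which counts as a hit.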